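`N[c:6]1c2c(C(F)(F)F)cc(-c3ccccc3)nc2o[c:7]1[C:1]([N:4]1[CH2:2]COC[CH2:3]1)=[O:5]`

Everything that stays the same comes first: on both sides of this step the furan stays fused to the pyridine, the pyridine keeps its trifluoromethyl group and its phenyl ring, C6 keeps its amino group, C7 keeps its carbonyl, and the morpholine ring stays attached through N4. You asked what it costs to swing that morpholine around, and the answer begins at the drawing. Here is the molecule: `N[c:6]1c2c(C(F)(F)F)cc(-c3ccccc3)nc2o[c:7]1[C:1]([N:4]1[CH2:2]COC[CH2:3]1)=[O:5]`. The moving part is C1-N4, the link between the carbonyl carbon and the morpholine nitrogen. The motion is a rotation about the carbon-nitrogen bond of a tertiary amide. Keep your eye on the two methylene groups bonded to N4, labelled C2 and C3. In the starting form C2 stands on the side of O5, and in the final form C3 does. The drawing makes C2 and C3 equivalent: the two ends differ only in how the rest is folded. Geometries and energies come from OrbMol v2, a neural network potential. A forecaster worked from the drawing and the motion alone.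

The forecaster began from the equivalence of the two ring methylenes, which made the start and the end almost mirror-like and close in energy, with a single barrier that mattered. That barrier, the forecaster reasoned, came from losing the donation of the N4 lone pair into the carbonyl, and an ordinary dialkyl amide set the reference. Here the forecaster saw several reasons for a cheaper rotation: the electron-rich furan and the amino group on C6 pushed density through the ring into O5, and that amino group probably held the acyl group in the ring plane through an internal hydrogen bond. A carbonyl already fed by the ring needed less from N4, which weakened the amide bond at the start. The morpholine oxygen trimmed the donation of nitrogen a little further, and crowding between a morpholine methylene and the ring destabilised the start and eased on rotation. The electron-poor pyridine with its trifluoromethyl group, the forecaster judged, pulled back only modestly. At the saddle point the forecaster pictured N4 pyramidalising and C1-N4 becoming essentially a single bond.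

Now open the calculation. The potential learned to reproduce ωB97M-V/def2-TZVPD energies and forces. Begin at the saddle point, the geometry that separates the two minima. At the top of the barrier both groups on N4 lean toward O5, one on each face of the carbonyl plane. The torsion angle O5-C1-N4-C2 goes from about 0° in the starting form to -61° at the top of the barrier and to about -150° in the final form. Energy comes next. Barriers are measured from the starting minimum and given as gas-phase electronic energy. Crossing from one form to the other takes a 12.1 kcal/mol barrier. Only one starting conformer was followed. End minus start is 0.0 kcal/mol, too little to call one the lower. Set the forecaster's reasoning beside that figure. On the barrier the forecaster said 12.5 kcal/mol, which is 0.4 kcal/mol too high. Then turn to the geometry. C1-N4 reads 1.43 Å at the top of the barrier, against 1.36 Å in the starting form and 1.36 Å in the final form. On the axis at the saddle point the forecaster said 1.44 Å, which is 0.01 Å too long. The angle sum at N4 goes from 355° in the starting form to about 330° at the top of the barrier and to 354° in the final form. C1-O5 reads 1.22 Å at the top of the barrier, against 1.23 Å in the starting form and 1.23 Å in the final form. The acyl group on the furan can be read the same way. The departure from flat about C7-C1 goes from about 10° in the starting form to about 0° at the top of the barrier and to about 10° in the final form. One limit belongs with all of this. A second saddle point, with the pyramid at nitrogen inverted, was not sought.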